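I look at the groups before anything else. The step I have to run is `Cc1ccc([S@:2](=O)[O:5][CH2:8][C:7]#[CH:9])cc1>>Cc1ccc([S@@:2](=O)([CH:9]=[C:7]=[CH2:8])=[O:5])cc1`. On the left, S2 carries an aryl ring with a methyl group on it, one doubly bonded oxygen, and O5. O5 leads to the methylene carbon C8. C8 is joined to C7, and C7 is tied by a triple bond to the terminal carbon C9, which bears one hydrogen. On the right, S2 carries the same aryl ring and two doubly bonded oxygens, and C9 is now attached to S2. The chain C9, C7, C8 has become an allene, with C8 as its methylene end.

I take the bonds one at a time. C9-S2 forms. C8-O5 breaks. C7-C8 rises to a double bond. O5-S2 rises to a double bond. C9-C7 goes from triple to double as drawn. The reacting atoms form a ring of five atoms at the transition state: S2, O5, C8, C7 and C9.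

The step drawn here, read from left to right, is a [2,3] rearrangement of a propargyl sulfinate to an allenyl sulfone.

Now the height of the climb. The forecaster reasoned that bond breaking and bond making would run in one cyclic motion. It reasoned that no charged or radical intermediate would be needed. It expected the linear alkyne to bring C9 within reach of sulfur. The forecaster thought the sulfur lone pair would feed the new bond. It judged the alkyne carbon to be a good acceptor for that lone pair.

Then the energy balance. The forecaster reasoned that a weak sulfur-oxygen-carbon linkage should give way to a second strong sulfur-oxygen double bond and a carbon-sulfur bond. It expected that exchange to run downhill. It expected the allene to cost a little against the alkyne.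

I fix my way of counting now. Unless something else is named, an energy here is an electronic energy at ωB97M-V/def2-TZVP on geometries from B3LYP-D3(BJ)/def2-SVP in the gas phase, and a barrier is counted from the minimum at the reactant end of the path.

For the saddle point, the calculation gives a barrier in electronic energy above the minimum at the reactant end of the path at ωB97M-V/def2-TZVP//B3LYP-D3(BJ)/def2-SVP in the gas phase that comes to 27.7 kcal/mol. The blind forecast of 25.0 kcal/mol for the barrier in electronic energy above the minimum at the reactant end of the path at ωB97M-V/def2-TZVP//B3LYP-D3(BJ)/def2-SVP in the gas phase came out 2.7 kcal/mol too low.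

I keep the geometries and change the functional and basis. The barrier in electronic energy above the minimum at the reactant end of the path in the gas phase, always with the saddle point and the minima on both sides as optimised at B3LYP-D3(BJ)/def2-SVP, comes to 31.9 kcal/mol at B3LYP-D3(BJ)/def2-SVP, 27.6 kcal/mol at PBE0-D3(BJ)/def2-SVP, 32.9 kcal/mol at ωB97X-D/6-311+G(d,p), 33.1 kcal/mol at ωB97X-D/def2-SVP and 27.7 kcal/mol at ωB97M-V/def2-TZVP.

I set two of these against the geometry's own level. Going from B3LYP-D3(BJ)/def2-SVP to PBE0-D3(BJ)/def2-SVP//B3LYP-D3(BJ)/def2-SVP, in electronic energy in the gas phase, lowers the barrier, counted from the minimum at the reactant end of the path, by 4.3 kcal/mol. Going from B3LYP-D3(BJ)/def2-SVP to ωB97X-D/def2-SVP//B3LYP-D3(BJ)/def2-SVP, in electronic energy in the gas phase, raises the barrier, counted from the minimum at the reactant end of the path, by 1.2 kcal/mol.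

Where does the step lead? The step delivers a -2.2 kcal/mol reaction energy in electronic energy between the minima at the two ends of the path at B3LYP-D3(BJ)/def2-SVP in the gas phase. It also delivers a -14.7 kcal/mol reaction energy in electronic energy between the minima at the two ends of the path at ωB97M-V/def2-TZVP//B3LYP-D3(BJ)/def2-SVP in the gas phase. The blind forecast of -27.0 kcal/mol for the reaction energy in electronic energy between the minima at the two ends of the path at ωB97M-V/def2-TZVP//B3LYP-D3(BJ)/def2-SVP in the gas phase came out 12.3 kcal/mol too low.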